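The forecaster thought of two protons changing partners on seeing `c1(C)cc2oc(cc(c2cc1)Cn1c(c(nn1)C)[C@@](OCC(F)(F)F)([NH+:9]1CCCC1)[O-:5])=O.[nH:10]1cccc[c:2]1=[O:3]>>FC(F)(CO[C@]([N:9]1CCCC1)([OH:5])c1c(C)nnn1Cc1cc(oc2c1ccc(c2)C)=O)F.c1c[n:10][c:2](cc1)[OH:3]`. In the substrate O5 bears the negative charge, and N9, a ring nitrogen, bears the positive charge and H9. O5 and N9 sit on the same carbon, which also holds the trifluoroethoxy group and the triazole ring. In the pyridone H10 sits on N10, and O3 is double-bonded to C2. O5-H10 and H9-O3 form, while N9-H9 and N10-H10 break. As drawn, the step is a proton relay by way of 2-pyridone that turns a zwitterionic tetrahedral adduct into the neutral one.

What should H10 look like at the saddle point? The forecaster reasoned that O5 would be a strong base, even with the trifluoroethoxy group and the triazole lowering its basicity. It judged the N10-H10 bond to be fairly acidic. It concluded that H10 should move first and should largely have reached O5 at the saddle point. The forecaster expected the O5-H10 bond to stay a little longer than a normal hydroxyl bond, because H10 would be shared with N10.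

What should H9 look like there? The forecaster thought that the two geminal oxygens would acidify H9. It also expected O3 to grow more basic as the pyridone took on pyridonate character. H9 should then be the remaining event at the transition state. The forecaster pictured H9 roughly between N9 and O3, or somewhat closer to N9, in a step that should be early.

How high should the barrier be? The forecaster reasoned that the charge-separated reactant would be poised, with its contacts to the pyridone in place. It expected only limited reorganisation to be needed. It also thought that zero-point loss in the stretching modes would pull the free-energy barrier down.

Now the calculation. Throughout, barriers start from the reactant-side minimum, in gas-phase free energy (298 K, 1 atm, low modes after Grimme); in that minimum the molecules form one complex. Both geometries and energies rest on a neural network potential named OrbMol v2. This step has a barrier of 2.0 kcal/mol. The blind guess of 3.0 kcal/mol for the barrier lies 1.0 kcal/mol over the calculated value. A single conformer and arrangement of the partners was followed, and a lower one is not ruled out.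

Where does H10 stand at the saddle point? The Wiberg bond orders were computed with GFN2-xTB. The calculation finds N10-H10 with a bond order of 0.36 in the transition structure and O5-H10 with a bond order of 0.51. The bond that H10 leaves appears as N10-H10 measuring 1.05 Å at the reactant end and as N10-H10 measuring 1.35 Å at the transition state. For the bond on the other side of H10, the reference value is O5-H10 measuring 1.00 Å at the path's end. Beside it stands O5-H10 measuring 1.14 Å in the transition structure. The forecast of 1.10 Å for O5-H10 is 0.04 Å shorter than the calculated value.

And where does H9 stand? The computed saddle point shows N9-H9 with a bond order of 0.67 and H9-O3 with a bond order of 0.21. The pyridone's carbon C2 contributes O3-C2 with a bond order of 1.36. The bond that H9 leaves appears as N9-H9 measuring 1.05 Å in the path's first minimum and as N9-H9 measuring 1.11 Å at the transition state. For the bond between H9 and the pyridone, the reference value is H9-O3 measuring 1.00 Å at the product end. Beside it stands H9-O3 measuring 1.46 Å at the transition state. The forecast of 1.40 Å for H9-O3 is 0.06 Å shorter than the calculated value. The potential was built to copy ωB97M-V/def2-TZVPD. The energy of the saddle point was lowered by three tenths of a kcal/mol, to match DFT on similar steps.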